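Look at what sits on the reacting atoms in `CCc1ccc(/[C:3]([N:7]=[N+:1]=[N-:6])=[N:9]\C)cc1>>CCc1ccc(-[c:3]2[n:7][n:1][n:6][n:9]2C)cc1`. C3 carries the para-ethylphenyl group and is bonded to two nitrogens: N9 by a double bond and N7 by a single bond. N9 carries a methyl group. N7 is the inner end of an azide chain that runs N7, N1, N6, with the formal plus charge on N1 and the formal minus charge on N6. All of this is one molecule, so the step needs no partner: the two nitrogens that have to meet, N9 and N6, are already tied together through C3.

Now the other side of the arrow. The product `CCc1ccc(-[c:3]2[n:7][n:1][n:6][n:9]2C)cc1` has a ring of five atoms, one carbon and four nitrogens: C3, N7, N1, N6 and N9. One new bond closes it: N9-N6 forms. Nothing breaks and no atom leaves, so the product is an isomer of the starting material. C3-N7 gains double-bond character, and N9-C3 and N7-N1 drop to single bonds. The aryl group stays on C3 and the methyl group stays on N9, and neither takes part in the bond changes. C3 then stands in the ring between N7 and N9, and the four nitrogens form an unbroken row: N7, N1, N6, N9. N9 is bonded to three atoms: C3, N6 and the methyl carbon. The formal charges on N1 and N6 are gone in the product as drawn.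

How high is the barrier to this ring closure?

Each number in a solvent rests on single points at the gas-phase geometries, in electronic energy at B3LYP-D3(BJ)/def2-SVP, and is set against the gas phase; the barrier is counted from the minimum at the reactant end of the path; up to 0.5 kcal/mol counts as about the same.

In the calculation the ring closure faces a barrier of 13.0 kcal/mol in the gas phase.

In acetonitrile the conductor-like model lowers the barrier by 0.7 kcal/mol and SMD lowers it by 1.3 kcal/mol.

In toluene the conductor-like model lowers the barrier by 0.3 kcal/mol and SMD lowers it by 1.0 kcal/mol: the first counts as about the same as in the gas phase.

In the conductor-like model the barrier comes out about the same in acetonitrile and in toluene: 0.4 kcal/mol apart.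

By charge is meant the IAO charge.

The labelled atoms are C3, which bears the aryl group, N9, which bears the methyl group, and the azide nitrogens N7, N1 and N6; at them N9-N6 forms, and C3-N7, N9-C3, N7-N1 and N1-N6 change in bond order.

The labelled atoms bear 0.25 e less charge, whatever its sign, at the transition state than at the reactant end of the path.

In every 100 steps computed alike whose labelled atoms bear over 0.10 e less charge, signs aside, at the transition state, acetonitrile in the conductor-like model lowers the barrier in 31, raises it in 33 and leaves it about the same in 36: this step belongs to the 31 with the lower barrier; in SMD acetonitrile lowers this step's barrier.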